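`C[N:1]=[N+:8]=[N-:6].CN(C)C(=O)[CH:9]=[CH2:7]`

A methyl group sits on N1 of the azide, N6 is its bare terminal nitrogen and N8 lies between the two, while C9 of the alkene carries the dimethylamide group and C7 is a methylene end: `C[N:1]=[N+:8]=[N-:6].CN(C)C(=O)[CH:9]=[CH2:7]>>CN(C)C(=O)[C@@H:9]1[N:6]=[N:8][N:1](C)[CH2:7]1`. As drawn, from left to right, this step is a 1,3-dipolar cycloaddition of an azide to an alkene. The new bonds N1-C7 and N6-C9 close a ring of five atoms, N1-N8 drops to a single bond, and C7-C9 drops to a single bond. The reacting atoms form a ring of five atoms in the transition state, in which the amide carbonyl group is s-cis to the reacting C7-C9 double bond.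

The forecaster judged the amide a weaker activating group than an ester or a ketone. The barrier should then stand somewhat above the lowest values for azide additions to weakly activated alkenes. The forecaster reasoned that two pi bonds become two sigma bonds, and that the azide gives up its stabilisation. The step should therefore be moderately exothermic.

Numbers can now enter: energies are given in electronic energy at ωB97M-V/def2-TZVP//B3LYP-D3(BJ)/def2-SVP in the gas phase and a barrier is counted from the separated molecules, unless something else is named. The calculation places the saddle point at a barrier that comes to 13.2 kcal/mol in electronic energy above the separated molecules at ωB97M-V/def2-TZVP//B3LYP-D3(BJ)/def2-SVP in the gas phase. As for the height of that saddle point, the blind forecast of 21.0 kcal/mol for the barrier in electronic energy above the separated molecules at ωB97M-V/def2-TZVP//B3LYP-D3(BJ)/def2-SVP in the gas phase turned out 7.8 kcal/mol too high.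

The kinds of energy come next, starting from this bare electronic value. With zero-point energy, the climb comes out as a barrier that comes to 14.7 kcal/mol in electronic energy with zero-point energy above the separated molecules at ωB97M-V/def2-TZVP//B3LYP-D3(BJ)/def2-SVP in the gas phase. Enthalpy shows a barrier that comes to 13.9 kcal/mol in enthalpy above the separated molecules at ωB97M-V/def2-TZVP//B3LYP-D3(BJ)/def2-SVP in the gas phase. Free energy brings a barrier that comes to 27.2 kcal/mol in free energy (harmonic, 1 atm) above the separated molecules at ωB97M-V/def2-TZVP//B3LYP-D3(BJ)/def2-SVP in the gas phase. The treatment of low modes after Grimme gives a barrier that comes to 27.9 kcal/mol in free energy (low modes after Grimme, 1 atm) above the separated molecules at ωB97M-V/def2-TZVP//B3LYP-D3(BJ)/def2-SVP in the gas phase. The standard state of a free energy for dissolved species is the fixed reference concentration at which each of them is counted. On the molar standard state, the harmonic treatment gives a barrier that comes to 25.3 kcal/mol in free energy (harmonic, 1 M) above the separated molecules at ωB97M-V/def2-TZVP//B3LYP-D3(BJ)/def2-SVP in the gas phase. The low-mode treatment on that same state gives a barrier that comes to 26.0 kcal/mol in free energy (low modes after Grimme, 1 M) above the separated molecules at ωB97M-V/def2-TZVP//B3LYP-D3(BJ)/def2-SVP in the gas phase.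

Other levels of theory follow. Keeping the structures of the saddle point and of the minima on both sides as B3LYP-D3(BJ)/def2-SVP gave them, the barrier in electronic energy above the separated molecules in the gas phase is 8.0 kcal/mol at B3LYP-D3(BJ)/def2-SVP, 7.4 kcal/mol at B3LYP-D3(BJ)/6-31G(d), 10.7 kcal/mol at PBE0-D3(BJ)/def2-TZVP, 12.9 kcal/mol at ωB97X-D/6-311+G(d,p) and 13.2 kcal/mol at ωB97M-V/def2-TZVP. Taken one at a time, from B3LYP-D3(BJ)/def2-SVP to B3LYP-D3(BJ)/6-31G(d)//B3LYP-D3(BJ)/def2-SVP the barrier, counted from the separated molecules, moves by 0.6 kcal/mol: the two values count as about the same; both barriers are in electronic energy in the gas phase. Next, from B3LYP-D3(BJ)/def2-SVP to PBE0-D3(BJ)/def2-TZVP//B3LYP-D3(BJ)/def2-SVP the barrier, counted from the separated molecules, rises by 2.7 kcal/mol; both barriers are in electronic energy in the gas phase. Then, from B3LYP-D3(BJ)/def2-SVP to ωB97X-D/6-311+G(d,p)//B3LYP-D3(BJ)/def2-SVP the barrier, counted from the separated molecules, rises by 4.9 kcal/mol; both barriers are in electronic energy in the gas phase.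

A continuum around the molecules enters last: going from the gas phase to a conductor-like polarizable continuum model of acetonitrile at B3LYP-D3(BJ)/def2-SVP, in electronic energy, raises the barrier, counted from the separated molecules, by 2.7 kcal/mol. Likewise, going from the gas phase to the SMD (solvation model based on density) continuum model of acetonitrile at B3LYP-D3(BJ)/def2-SVP, in electronic energy, raises the barrier, counted from the separated molecules, by 1.4 kcal/mol. For the second solvent, going from the gas phase to a conductor-like polarizable continuum model of toluene at B3LYP-D3(BJ)/def2-SVP, in electronic energy, raises the barrier, counted from the separated molecules, by 1.4 kcal/mol. Finally, going from the gas phase to the SMD (solvation model based on density) continuum model of toluene at B3LYP-D3(BJ)/def2-SVP, in electronic energy, moves the barrier, counted from the separated molecules, by 0.0 kcal/mol: the two values count as about the same.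

What remains is where the step leads. The path has a reaction energy that comes to -26.2 kcal/mol in electronic energy between the minima at the two ends of the path at ωB97M-V/def2-TZVP//B3LYP-D3(BJ)/def2-SVP in the gas phase. The geometry's own method shows a reaction energy that comes to -21.8 kcal/mol in electronic energy between the minima at the two ends of the path at B3LYP-D3(BJ)/def2-SVP in the gas phase. The two sides have a reaction energy that comes to -33.2 kcal/mol in electronic energy between the separate, relaxed molecules of the two sides at ωB97M-V/def2-TZVP//B3LYP-D3(BJ)/def2-SVP in the gas phase. The blind forecast of -30.0 kcal/mol for the reaction energy in electronic energy between the separate, relaxed molecules of the two sides at ωB97M-V/def2-TZVP//B3LYP-D3(BJ)/def2-SVP in the gas phase turned out 3.2 kcal/mol too high.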